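The case under discussion is `Fc1cccc([C:4]2=[CH:1][CH:2]=[CH:3][C@@H:7]2[SiH3:8])c1>>Fc1cccc([C@@:4]2([SiH3:8])[CH:1]=[CH:2][CH:3]=[CH:7]2)c1`. On the left, the five-membered ring carries two substituents on neighbouring carbons: the silyl group stands on C7, which also keeps a hydrogen, and a phenyl ring with fluorine in the meta position stands on C4, a ring carbon with a double bond to C1. On the right, both substituents stand on C4, now a saturated ring carbon, and C7 carries its hydrogen alone. The silicon atom therefore changes its carbon partner: Si8-C4 forms and Si8-C7 breaks. Around the ring, C7-C3 rises to a double bond, C1-C2 rises to a double bond, C4-C1 drops to a single bond and C2-C3 drops to a single bond. As drawn, from left to right, this step is a [1,5]-sigmatropic shift of a silyl group around a cyclopentadiene ring.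

The saddle point and the minima on both sides were optimised at B3LYP-D3(BJ)/def2-SVP in the gas phase, and each other level named below is a single-point energy on those structures. Nothing was reoptimised at those other levels, so this discussion covers energies on fixed structures and leaves open where the saddle point lies at each of them. What does a change of level do to the barrier of this one saddle point? How high does the barrier stand at each level, and what reaction energy goes with it?

What follows is electronic energy at B3LYP-D3(BJ)/def2-SVP in the gas phase wherever nothing else is named, with each barrier counted from the reactant at its lowest located minimum. The shifts come ahead of the barriers. One level changes the basis set alone. In electronic energy in the gas phase, the change from B3LYP-D3(BJ)/def2-SVP to B3LYP-D3(BJ)/def2-TZVP//B3LYP-D3(BJ)/def2-SVP moves the barrier, counted from the reactant at its lowest located minimum, by 0.4 kcal/mol, which counts as about the same. Two further levels keep that new basis set and change the functional. For the first of them, in electronic energy in the gas phase, the change from B3LYP-D3(BJ)/def2-SVP to PBE0-D3(BJ)/def2-TZVP//B3LYP-D3(BJ)/def2-SVP lowers the barrier, counted from the reactant at its lowest located minimum, by 3.1 kcal/mol. For the second, in electronic energy in the gas phase, the change from B3LYP-D3(BJ)/def2-SVP to ωB97M-V/def2-TZVP//B3LYP-D3(BJ)/def2-SVP lowers the barrier, counted from the reactant at its lowest located minimum, by 2.6 kcal/mol. The remaining level changes functional and basis set in the same move. In that case, in electronic energy in the gas phase, the change from B3LYP-D3(BJ)/def2-SVP to M06-2X/6-311+G(d,p)//B3LYP-D3(BJ)/def2-SVP lowers the barrier, counted from the reactant at its lowest located minimum, by 2.7 kcal/mol.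

Now the barriers themselves, in the same sequence of levels. For the saddle point as optimised, the calculation returns a barrier of 17.1 kcal/mol in electronic energy above the reactant at its lowest located minimum at B3LYP-D3(BJ)/def2-SVP in the gas phase. The change of basis set alone brings a barrier of 16.7 kcal/mol in electronic energy above the reactant at its lowest located minimum at B3LYP-D3(BJ)/def2-TZVP//B3LYP-D3(BJ)/def2-SVP in the gas phase. Of the two levels that share that basis set, one has a barrier of 14.0 kcal/mol in electronic energy above the reactant at its lowest located minimum at PBE0-D3(BJ)/def2-TZVP//B3LYP-D3(BJ)/def2-SVP in the gas phase. The other has a barrier of 14.5 kcal/mol in electronic energy above the reactant at its lowest located minimum at ωB97M-V/def2-TZVP//B3LYP-D3(BJ)/def2-SVP in the gas phase. The sequence closes with a barrier of 14.4 kcal/mol in electronic energy above the reactant at its lowest located minimum at M06-2X/6-311+G(d,p)//B3LYP-D3(BJ)/def2-SVP in the gas phase.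

The two sides of the step also stand at each level, and the sequence is again the same. The calculation starts here from a 7.5 kcal/mol reaction energy in electronic energy between the separate, relaxed molecules of the two sides at B3LYP-D3(BJ)/def2-SVP in the gas phase. The change of basis set alone brings a 7.1 kcal/mol reaction energy in electronic energy between the separate, relaxed molecules of the two sides at B3LYP-D3(BJ)/def2-TZVP//B3LYP-D3(BJ)/def2-SVP in the gas phase. The next entry is a 6.9 kcal/mol reaction energy in electronic energy between the separate, relaxed molecules of the two sides at PBE0-D3(BJ)/def2-TZVP//B3LYP-D3(BJ)/def2-SVP in the gas phase. After it stands a 5.3 kcal/mol reaction energy in electronic energy between the separate, relaxed molecules of the two sides at ωB97M-V/def2-TZVP//B3LYP-D3(BJ)/def2-SVP in the gas phase. The remaining level has a 5.6 kcal/mol reaction energy in electronic energy between the separate, relaxed molecules of the two sides at M06-2X/6-311+G(d,p)//B3LYP-D3(BJ)/def2-SVP in the gas phase.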